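Every bond survives the step intact, and each path ends on a form drawn exactly like its start. Case A is `[c:4]1([c:7]2c(cc[cH:3]1)cccc2)-[c:1]1[cH:5]nc(Nc2ccc(cc2)C#N)n[c:2]1[O:8]c1c(C)cc(C#N)cc1C`, a pyrimidine with a naphthalene at C1, an aryl ether at C2 and an anilino group on the far side of the ring. Case B is `CN(C)C(=O)CO[c:11]1ccc[cH:9][c:13]1-[c:12]1[n:14]2[n:16]c(c(=O)nc2s[cH:15]1)Cc1ccc(OC)cc1`, a thiazole fused to a triazine ring, with a benzene ring at C12 and a methoxybenzyl group on the triazine ring. In each the step is a biaryl-type turn through the plane. The turn carries one ring past the other about the single bond C1-C4 in case A and about C12-C13 in case B. A neural network potential named OrbMol v2 produced structures and energies. In each drawing the ether oxygen and the fused ring lie at opposite ends of the axis. Next to the axis of case A, C5 bears a hydrogen, C2 bears an ether oxygen, C3 bears a hydrogen and C7 belongs to a fused ring. Around C12-C13 of case B, C11 bears an ether oxygen, C9 bears a hydrogen, N14 belongs to a fused ring and C15 bears a hydrogen. The fused-ring atom beside the axis is a carbon in case A and a nitrogen in case B, and the ring it faces across the axis is a pyrimidine in the former and a benzene ring in the latter. At the transition state C2 of case A faces C3 and C5 faces C7. At the transition state N14 of case B faces C9 and C15 faces C11. Each pairing sets a hydrogen-bearing carbon opposite an atom without hydrogen. The potential was fitted to ωB97M-V with def2-TZVPD. In the first minimum the twist of one ring against the other of case A is about 70°, at the transition state 11°, in the second minimum about 65°. Where C2 of case A passes C3, O8···H3 closes to 2.01 Å at the saddle. The twist of one ring against the other of case B moves from about 60° through 4° at the saddle point to about 50°. Where N14 of case B passes C9, N16···H9 closes to 2.08 Å at the saddle. The measure is gas-phase electronic energy, from the starting form. The first path crosses a saddle point 17.2 kcal/mol above the start for case A, and the second requires a climb of 6.2 kcal/mol to the saddle point for case B. A single starting conformer stands behind each barrier. End minus start of case A is 0.0 kcal/mol, too little to call one the lower. Each molecule has one located transition state here, and more may exist. The second minimum of case B sits 3.4 kcal/mol above the first. The barrier of case A is 11.0 kcal/mol higher than that of case B. The cyano-bearing rings of case A and the methoxybenzyl group of case B sit away from the turning bond. The molecules differ in more than the groups next to the axis.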